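`c1ccc([C:3]#[N+:1][N-:2][CH:7]=[CH2:4])nc1`

A pyridine ring stands on C3 of the reactant, attached through the ring carbon next to its ring nitrogen, and a vinyl group stands on N2: `c1ccc([C:3]#[N+:1][N-:2][CH:7]=[CH2:4])nc1>>c1ccc([C:3]2=[N:1][N:2]=[CH:7][CH2:4]2)nc1`. The step drawn here, read from left to right, is a 1,5-electrocyclisation of an N-vinyl nitrile imine. The reactant is an open chain of five reacting atoms, C3, N1, N2, C7 and C4, with the pyridine ring at one end and a methylene end at the other. C3 bears no hydrogen: it is bonded to the pyridine ring and, by a drawn triple bond, to N1. N1 carries a formal positive charge and N2 a formal negative charge, and a single bond links these two nitrogens. N2 bears no hydrogen and is linked to C7 by a single bond. C7 carries one hydrogen and is joined by a double bond to C4, which carries two hydrogens. The two ends of this chain are C3 and C4, and these are the atoms that must meet. C3-C4 forms, and this new bond closes a five-membered ring of C3, N1, N2, C7 and C4. In the same step C3-N1 drops to a double bond, N2-C7 rises to a double bond and C7-C4 drops to a single bond. The product is neutral and has no formal charges. Its ring holds a methylene group at C4, between C3 and C7; C3 bears the pyridine ring and C7 its one hydrogen. The pyridine ring keeps all its bonds as drawn. The geometries come from B3LYP-D3(BJ)/def2-SVP; the barriers, electronic energies in the gas phase, count from the reactant at its lowest located minimum. Between B3LYP/def2-SVP and B3LYP-D3(BJ)/def2-SVP this step's barrier moves by -1.9 kcal/mol: from 20.0 kcal/mol to 18.1 kcal/mol. Eight of ten of the 100 steps of its class computed alike show a move between -2.0 kcal/mol and -0.7 kcal/mol, with a median of -1.5 kcal/mol: this step lies inside that span. A next step of this class computed alike: its barrier at B3LYP/def2-SVP plus the class's median, give or take 0.8 kcal/mol, is what to expect at B3LYP-D3(BJ)/def2-SVP: it held in eight of ten or more of these steps. On this step itself 20.0 kcal/mol with the median added gives 18.5 kcal/mol, 0.4 kcal/mol from the 18.1 kcal/mol at B3LYP-D3(BJ)/def2-SVP: within that allowance; without the median added the miss is 1.9 kcal/mol; this step is one of the 100 steps counted.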